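I start with the drawing. The reactant is `COC/[CH:5]=[CH:3]/[O:9][CH2:1]/[CH:4]=[CH:7]/C`. O9 sits in the middle, bonded to C3 on one side and to C1 on the other. C3 is double-bonded to C5, and C5 carries a methoxymethyl group. C1 is a methylene bonded to C4, C4 is double-bonded to C7, and C7 carries a methyl group. I count the chain from C5 through C3, O9, C1 and C4 to C7. Six atoms, with the two ends free to meet.

The product is `COC[C@H:5]([C@H:7](C)[CH:4]=[CH2:1])[CH:3]=[O:9]`. I compare the two drawings. C5-C7 forms. O9-C1 breaks. C3-O9 rises to a double bond, which gives the aldehyde. C1-C4 rises to a double bond, which gives the vinyl end. C5-C3 drops to a single bond. C4-C7 drops to a single bond. At the transition state the six reacting atoms make a ring, and its shape is a boat.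

What would one expect without any number? The forecaster reasoned that the six atoms trade their bonds around one cyclic array, so it expected a single pass with no intermediate. The forecaster argued that the boat should cost extra over the chair, since the two pi systems would lie eclipsed over one another. It reasoned that the methoxymethyl and methyl groups would add something further to the barrier, since both stand on the carbons that must meet. The forecaster judged neither group to be a strong donor into the breaking bond, so it expected no real relief from them. On timing, the forecaster thought the carbon-oxygen bond the weaker and polarised partner, so its stretching should come before the carbon-carbon closure. The forecaster pictured the saddle point roughly midway in bond orders and geometry, and it reasoned that the gain of a carbonyl would keep it from being late.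

Now I walk the path. Two conventions before anything else: energies are given in electronic energy at B3LYP-D3(BJ)/def2-SVP in the gas phase, unless something else is named, and a barrier is counted from the minimum at the reactant end of the path. Also, the bond orders are of Wiberg's kind, in the IAO basis.

I look at the two ends of the chain and at the ether link. 3% into the stretch of the path in which the bonds change, the electronic energy at B3LYP-D3(BJ)/def2-SVP in the gas phase stands at 16.8 kcal/mol above the minimum at the reactant end of the path; C5-C7 is 2.73 Å long (bond order 0.03), O9-C1 is 1.51 Å long (0.85).

Next I want the top of the climb. The path's own maximum amounts to a 30.4 kcal/mol barrier in electronic energy above the minimum at the reactant end of the path at B3LYP-D3(BJ)/def2-SVP in the gas phase. On the same geometry the second method yields a 37.0 kcal/mol barrier in electronic energy above the minimum at the reactant end of the path at ωB97M-V/def2-TZVP//B3LYP-D3(BJ)/def2-SVP in the gas phase. On the height: the blind forecast of 34.0 kcal/mol for the barrier in electronic energy above the minimum at the reactant end of the path at B3LYP-D3(BJ)/def2-SVP in the gas phase came out 3.6 kcal/mol too high.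

Where does that top lie among the bond changes? The blind forecast that the transition state would be central holds: judged by how far the bond changes have come, the transition state is central.

Which of the two sigma bonds moves ahead? I check each bond's own midpoint. O9-C1 reaches half of its change at 32% of the stretch of the path in which the bonds change. C5-C7 reaches half of its change at 58% of that stretch. As for the sequence, the blind forecast that O9-C1 would change before C5-C7 along the path holds: along the path O9-C1 changes before C5-C7.

Now I go past the top and look at the same two distances again. 77% into the stretch of the path in which the bonds change, the electronic energy at B3LYP-D3(BJ)/def2-SVP in the gas phase stands at 20.5 kcal/mol above the minimum at the reactant end of the path; C5-C7 is 2.03 Å long (bond order 0.68), O9-C1 is 2.41 Å long (0.06).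

One question is left, the number of stages. The blind forecast that the path would run in one stage holds: the path has a single stage.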